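`C=[C:1](C)[NH2:9].N/[CH:6]=[CH:3]\O`

The bonds to be made and broken, C1-C3, N9-C6 and C1-N9, belong to the labelled reaction `C=[C:1](C)[NH2:9].N/[CH:6]=[CH:3]\O>>C=[C:1](C)[C@H:3](O)[CH:6](N)[NH2:9]`. In this step, as in every member of its class, a carbon-carbon bond forms, a carbon-nitrogen bond forms, a carbon-nitrogen bond breaks and a carbon-carbon double bond becomes a single bond; the members are steps that start from two molecules, all from a public data set and recomputed here. For the class it counts which bonds change and which of them share an atom, nothing else in the molecules; no member has more than 10 non-hydrogen atoms. The first reactant is a three-carbon alkene: C1 carries a methylene end through its double bond, a methyl group and the amino nitrogen N9. The second reactant is a two-carbon alkene with one substituent at each end, an amino group on C6 and a hydroxy group on C3, and these two groups are drawn cis across the C3-C6 double bond. Each of C3 and C6 also carries one hydrogen. Two bonds form, both between the two molecules: C1-C3 and N9-C6. C1-N9 breaks, and C3-C6 drops to a single bond. At the saddle point the reacting atoms C1, C3, C6 and N9 form a ring of four atoms. In the product, C1 bears C3 where N9 stood, C3 is a stereocentre that bears the hydroxy group, and C6 bears two amino groups. Electronic energies in the gas phase, barriers from the separated molecules; both levels on geometries from B3LYP-D3(BJ)/def2-SVP. 65.9 kcal/mol at M06-2X/def2-TZVP, 64.8 kcal/mol at ωB97M-V/def2-TZVP: this step's barrier moves by -1.1 kcal/mol between the two. Over 217 steps of the class, computed alike, that change has a median of -0.9 kcal/mol; its middle eight tenths run from -2.0 kcal/mol to +0.2 kcal/mol: this step lies inside that span. A median move of -0.9 kcal/mol is less than the scatter around it: the allowance counts for more than the median; take the barrier at M06-2X/def2-TZVP of a next step computed alike and add the median of its class; the barrier at ωB97M-V/def2-TZVP should lie within 1.1 kcal/mol of that: it held in eight of ten or more of these steps. Taken as it is, this step's barrier at M06-2X/def2-TZVP misses the one at ωB97M-V/def2-TZVP by 1.1 kcal/mol; with the median added it reads 65.0 kcal/mol and misses by 0.2 kcal/mol: within the allowance. This step belongs to the 217 steps counted.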